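`C1CC1[N+:7](=[CH2:2])[O-:9].CN(C)[C:6]#[N:4]`

You have two bonds to make in this step, C2-N4 and O9-C6, and the drawing holds both: `C1CC1[N+:7](=[CH2:2])[O-:9].CN(C)[C:6]#[N:4]>>CN(C)[C:6]1=[N:4][CH2:2][N:7](C2CC2)[O:9]1`. The step drawn here, read from left to right, is a 1,3-dipolar cycloaddition of a nitrone to a cyano group. What is on the left? The nitrone has its nitrogen, N7, doubly bonded to the methylene carbon C2, which carries two hydrogens, and singly bonded to O9; N7 carries the formal positive charge, O9 the formal negative one, and a cyclopropyl group stands on N7. Its partner has a cyano group, with C6 triple-bonded to N4, and C6 also bears a dimethylamino group. What becomes of the multiple bonds? C2-N7 drops to a single bond, and N4-C6 drops to a double bond. And what do you find on the right? The product has a ring of five atoms, C6, N4, C2, N7 and O9, with no formal charge on any of them, and C6 is bonded to O9, to N4 and to the dimethylamino nitrogen. The barriers told here are electronic energies, all at B3LYP-D3(BJ)/def2-SVP; a solvent model enters by single points alone, on the geometries optimised in the gas phase; the zero of every barrier is the separated molecules. In the gas phase this step's barrier is 9.4 kcal/mol; in a conductor-like polarizable continuum model of acetonitrile it is 15.1 kcal/mol; that makes a shift of +5.7 kcal/mol. Across the 56 steps counted in this class, the median of the shifts is +4.1 kcal/mol, and +1.6 kcal/mol to +6.2 kcal/mol is the span of eight in ten; this step, itself counted, lies within that span. With a further step of the class in view, its barrier in the gas phase plus 4.1 kcal/mol stands for the one in the conductor-like model of acetonitrile; the margin on that is 2.5 kcal/mol (so far does the span reach from its median); such a margin leaves the continuum model's own error aside; with 2.5 kcal/mol of margin on 4.1 kcal/mol, eight cases of ten share the sign of the shift, while its size runs from +1.6 kcal/mol to +6.2 kcal/mol. With this step's own numbers the rule reads 9.4 kcal/mol plus 4.1 kcal/mol, or 13.5 kcal/mol; the barrier computed in the conductor-like model of acetonitrile is 15.1 kcal/mol, so that 1.6 kcal/mol lies between the two, inside the margin; had nothing been added, 5.7 kcal/mol would lie between the two.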